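Take nothing on trust; begin with the drawing. In `CC[C:2]1=[CH:8][CH:7]=[CH:3]C1` the ethyl group sits on C2, and in `Cl[C:2]1=[CH:8][CH:7]=[CH:3]C1` a chlorine atom occupies the same carbon. Each ring has five carbons, with double bonds C8-C2 and C3-C7, and a methylene carbon links C2 to C3. C3 carries a hydrogen and none of the varied groups. The partner in both reactions is `c1coc(C[CH:5]=[O:9])n1`, an aldehyde whose carbonyl carbon C5 bears a methylene link to a five-membered ring holding nitrogen and oxygen. The ethyl reaction as drawn is `CC[C:2]1=[CH:8][CH:7]=[CH:3]C1.c1coc(C[CH:5]=[O:9])n1>>CC[C@@:2]12C[C@@H:3]([CH:7]=[CH:8]1)[C@H:5](Cc1ncco1)[O:9]2`. Two bonds form, C3-C5 and C2-O9. C8-C2, C3-C7 and C5-O9 drop to single bonds, and C7-C8 rises to a double bond. The varied group stands on an atom that gains a bond, C2, at one end of the diene; C3 is the other end.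

What has to be known? How high is the barrier in each member? Does the exchange touch one new bond, both, or neither? Where does each step end?

The setting, unless another is named: electronic energy, ωB97M-V/def2-TZVP//B3LYP-D3(BJ)/def2-SVP, the gas phase, with a barrier measured from the separated molecules. The members are compared by their exo transition states, and the endo ones are left out. For the exchange of ethyl for chlorine, from the ethyl member to the chloro member the barrier in electronic energy above the separated molecules at ωB97M-V/def2-TZVP//B3LYP-D3(BJ)/def2-SVP in the gas phase goes up by 2.5 kcal/mol, from 16.1 kcal/mol to 18.6 kcal/mol.

A barrier alone tells nothing of the structure at its top. The transition state of each member has to be inspected. For the progress of each bond, by bond order is meant the Wiberg bond order in the IAO basis, at B3LYP-D3(BJ)/def2-SVP. The bond to examine at the outset is C2-O9, on the carbon that carries the group. Then comes C3-C5, on the carbon that lacks it. Which of the two has come further in each member? C3-C5 is further along than C2-O9 at the transition state of the ethyl member, and C3-C5 is further along than C2-O9 at the transition state of the chloro member.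

Where on the path does each saddle point stand? The transition state is central in both members. Do the distances or the bond shares separate the two members? The two members are about the same in the C3-C5 distance, the C2-O9 distance, the share of its change in bond order that C3-C5 has made and the share of its change in bond order that C2-O9 has made, all at the transition state.

One question remains from the list: the end of the step. The ethyl member arrives at `CC[C@]12C=C[C@H](C1)[C@H](Cc1ncco1)O2`, and the chloro member at `Cl[C@]12C=C[C@H](C1)[C@H](Cc1ncco1)O2`. In the calculation, the reaction energy in electronic energy between the separate, relaxed molecules of the two sides at ωB97M-V/def2-TZVP//B3LYP-D3(BJ)/def2-SVP in the gas phase for the chloro member, -15.2 kcal/mol, is higher than that for the ethyl member, -16.3 kcal/mol.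

Does the barrier of each member hang on the method chosen? The barrier in electronic energy above the separated molecules at B3LYP-D3(BJ)/def2-SVP in the gas phase for the chloro member, 14.8 kcal/mol, is higher than that for the ethyl member, 12.3 kcal/mol.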